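`C[S@@+:1]([CH2:9][CH:2]=[CH2:4])[CH-:6][N+:7](=O)[O-]`

Two bonds carry this rearrangement: C4-C6 forms and C9-S1 breaks. In the reactant `C[S@@+:1]([CH2:9][CH:2]=[CH2:4])[CH-:6][N+:7](=O)[O-]` the sulfur S1 holds a positive formal charge and is bonded to a methyl group, to the allylic methylene C9 and to the carbon C6, which holds a negative formal charge and bears the nitro group through N7. The allyl chain runs from C9 through C2 to the terminal methylene C4. In the product `C[S:1][C@H:6]([CH2:4][CH:2]=[CH2:9])[N+:7](=O)[O-]` the chain is attached to C6 through C4, and C9 has become the free alkene terminus. Within the chain, C2-C9 rises to a double bond, while C4-C2 drops to a single bond. S1 remains bonded to C6 and to its methyl group, and both formal charges of the starting structure are gone from sulfur and carbon.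

The whole change takes place in one step, `C[S@@+:1]([CH2:9][CH:2]=[CH2:4])[CH-:6][N+:7](=O)[O-]>>C[S:1][C@H:6]([CH2:4][CH:2]=[CH2:9])[N+:7](=O)[O-]`, through one saddle point. That saddle point and the minima on both sides of it were optimised at B3LYP-D3(BJ)/def2-SVP; each further level enters as a single point on those structures. What remains open can be put as questions. How high is the barrier at the level of the geometries? How much energy is set free on the way to the product? What does each further level return for the same saddle point?

On convention, energies are given in electronic energy at B3LYP-D3(BJ)/def2-SVP in the gas phase, unless something else is named, and a barrier is counted from the reactant at its lowest located minimum. For the climb to the saddle point the calculation finds a barrier in electronic energy above the reactant at its lowest located minimum at B3LYP-D3(BJ)/def2-SVP in the gas phase that comes to 3.4 kcal/mol. The product side comes with a -43.0 kcal/mol reaction energy in electronic energy between the separate, relaxed molecules of the two sides at B3LYP-D3(BJ)/def2-SVP in the gas phase.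

The dispersion term can be taken apart within this level: at B3LYP-D3(BJ)/def2-SVP, in electronic energy, the D3(BJ) dispersion term moves the barrier, counted from the reactant at its lowest located minimum, by 0.5 kcal/mol, which counts as about the same. The corresponding reaction energy is a -44.5 kcal/mol reaction energy in electronic energy between the separate, relaxed molecules of the two sides at B3LYP/def2-SVP//B3LYP-D3(BJ)/def2-SVP in the gas phase.

Next in line is the Minnesota level, where set against B3LYP-D3(BJ)/def2-SVP, M06-2X/6-311+G(d,p)//B3LYP-D3(BJ)/def2-SVP raises the barrier, counted from the reactant at its lowest located minimum, by 3.5 kcal/mol, both in electronic energy in the gas phase. For the triple-zeta level, set against B3LYP-D3(BJ)/def2-SVP, PBE0-D3(BJ)/def2-TZVP//B3LYP-D3(BJ)/def2-SVP raises the barrier, counted from the reactant at its lowest located minimum, by 4.0 kcal/mol, both in electronic energy in the gas phase. The range-separated level appears with two basis sets. In the basis of the geometries, set against B3LYP-D3(BJ)/def2-SVP, ωB97X-D/def2-SVP//B3LYP-D3(BJ)/def2-SVP raises the barrier, counted from the reactant at its lowest located minimum, by 4.1 kcal/mol, both in electronic energy in the gas phase. In the other basis, set against B3LYP-D3(BJ)/def2-SVP, ωB97X-D/6-311+G(d,p)//B3LYP-D3(BJ)/def2-SVP raises the barrier, counted from the reactant at its lowest located minimum, by 4.9 kcal/mol, both in electronic energy in the gas phase.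

Set side by side for this one saddle point, with the saddle point and the minima on both sides kept as optimised at B3LYP-D3(BJ)/def2-SVP, the barrier in electronic energy above the reactant at its lowest located minimum in the gas phase comes to 3.4 kcal/mol at B3LYP-D3(BJ)/def2-SVP, 3.9 kcal/mol at B3LYP/def2-SVP, 6.9 kcal/mol at M06-2X/6-311+G(d,p), 7.4 kcal/mol at PBE0-D3(BJ)/def2-TZVP, 8.3 kcal/mol at ωB97X-D/6-311+G(d,p) and 7.5 kcal/mol at ωB97X-D/def2-SVP.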